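On seeing `c1cc(ccc1O[C@@H]1[C@@H](COc2ccc(cc2)C)O[C@@H](n2ncc([c:5](c2=O)[Cl:1])Cl)C1)C.c1(F)cc[c:6](cc1)[O-:7]>>O(c1ccc(cc1)C)[C@H]1C[C@@H](O[C@@H]1COc1ccc(C)cc1)n1ncc(Cl)[c:5](c1=O)[O:7][c:6]1ccc(cc1)F.[Cl-:1]`, the forecaster thought that the ring around C5 was strongly activated. The drawing shows an attack by an anion at a halogen-bearing aromatic carbon. As drawn, the substrate holds a six-membered ring with two adjacent nitrogens, a carbonyl group and two chlorine-bearing carbons, and C5, next to the carbonyl carbon, bears Cl1. The ring nitrogen beside the carbonyl carbon carries a five-membered ring containing one oxygen, and that ring bears two methyl-substituted phenoxy groups, one directly and the other through a methylene group. In the 4-fluorophenoxide, O7 bears the formal negative charge and is bonded to C6. C5-O7 forms and C5-Cl1 breaks, which releases chloride.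

The forecaster reasoned that addition at C5 would push negative charge onto a ring nitrogen. It assumed that the neighbouring chlorine and the carbonyl group would help by induction. It reasoned that the carbonyl group would be less ideally placed at this carbon than at the neighbouring one. The forecaster pictured the phenoxide as a delocalised oxygen nucleophile. The forecaster reasoned that the phenoxide would have to give up part of its charge on approach, so the barrier should not vanish. The forecaster expected chloride to be a better leaving group than this phenoxide, so any adduct would be shallow. The highest point should therefore be the oxygen addition. At that point the forecaster expected a well-developed carbon-oxygen bond. It also expected C5-Cl1 to be stretched moderately beyond its normal length as C5 pyramidalised.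

Turning to the calculation, gas-phase electronic energy is meant, counted from the partners' complex, if nothing else is said. A neural network potential named OrbMol v2 yielded both energies and geometries. For the attack of O7 on C5 the calculation yields a 9.0 kcal/mol barrier. The blind forecast of 11.0 kcal/mol for the barrier turned out 2.0 kcal/mol too high. The whole step comes with a reaction energy of -22.1 kcal/mol from start to end of the path, with the products still together as one complex. The barrier rests on one starting conformer.

The next question concerns the geometry around the attacked carbon, and the bond being made comes up for inspection here. The computed saddle point has C5-O7 measuring 1.88 Å at the saddle point. The forecast of 1.90 Å for C5-O7 lay 0.02 Å too long. GFN2-xTB yielded the Wiberg bond orders and the charges. The same structure has C5-O7 with a bond order of 0.39 at the transition state, beside C6-O7 with a bond order of 1.21. The product has C5-O7 at 1.35 Å at the path's product end.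

The bond to the leaving chlorine remains to be examined. The reactant has C5-Cl1 at 1.70 Å at the start of the path. The saddle point has C5-Cl1 with a bond order of 0.97 at the saddle point and C5-Cl1 at 1.74 Å at the saddle. The forecast of 1.90 Å for C5-Cl1 turned out 0.16 Å too long. The potential imitates ωB97M-V/def2-TZVPD. A fit to DFT on similar steps lowered the energy of the saddle point by three tenths of a kcal/mol.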